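Two bonds have to be made and one broken in `CC[C:3]#[C:4]CC.C[S:1][OH:6]>>CC/[CH:3]=[C:4](\CC)[S@@:1](C)=[O:6]`: C3-H6 forms, C4-S1 forms, and O6-H6 breaks. As drawn, from left to right, this step is a syn addition of a sulfenic acid to an alkyne over five centres, giving the vinyl sulfoxide. The alkyne `CC[C:3]#[C:4]CC` is symmetric as drawn: C3 and C4 are joined by a triple bond, and each of these carbons bears one ethyl group. In the sulfenic acid `C[S:1][OH:6]`, S1 bears a methyl group and O6, and O6 bears H6, the one hydrogen on oxygen. The product `CC/[CH:3]=[C:4](\CC)[S@@:1](C)=[O:6]` has a carbon-carbon double bond between C3 and C4, with H6 and S1 cis across it. C3 now bears the former H6 and an ethyl group, and C4 bears S1 and an ethyl group. S1 now bears three substituents, C4, a methyl group and O6, and its link to the oxygen, which has no hydrogen now, is drawn double. In the steps of this class two molecules meet at the saddle point; either barrier is a height above the separated molecules; energies, harmonic frequencies and geometries are from B3LYP-D3(BJ)/def2-SVP, each gas ideal, 1 atm, 298.15 K. Three terms lead from the electronic barrier to the free energy of activation: zero-point energy, thermal enthalpy, and minus the temperature times the entropy, each as a change. For this step the calculation gives 9.4 kcal/mol in electronic energy and 21.4 kcal/mol in free energy: its correction is +12.0 kcal/mol. Two molecules become one unit at the saddle point, so free motion turns into vibration: the entropy term alone comes to +14.2 kcal/mol. +10.7 kcal/mol is the median correction over 338 of the class's steps, and +9.4 kcal/mol to +12.2 kcal/mol holds four in five of them; the step told here lies inside that range. Expect a further step's barrier in free energy to be its electronic barrier plus 10.7 kcal/mol, with a margin of 1.5 kcal/mol, as in at least four of five counted steps of the class. Applied here the rule yields 20.1 kcal/mol, the calculation 21.4 kcal/mol; that leaves 1.3 kcal/mol, which is inside the margin.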